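`Br[C:7]([CH:8]=[CH2:2])=[CH2:6].C[N:4]=[O:1]>>C[N:4]1[CH2:6][C:7](Br)=[CH:8][CH2:2][O:1]1`

`CO[C:7]([CH:8]=[CH2:2])=[CH2:6].C[N:4]=[O:1]>>CO[C:7]1=[CH:8][CH2:2][O:1][N:4](C)[CH2:6]1`

Each of the two reactions drawn here, read from left to right, is a hetero-Diels-Alder reaction of a diene with a heterodienophile.

In the bromo member and the methoxy member alike, the partner is nitrosomethane, with a methyl group on N4 and a double bond from N4 to O1. The other molecule in each is a four-carbon diene, with the chain C6, C7, C8, C2 and double bonds at C6-C7 and C8-C2. Two new bonds form: C6-N4 and C2-O1. No bond breaks outright: C6-C7, C8-C2 and N4-O1 each drop to a single bond, and C7-C8 rises to a double bond. The one group that changes stands on C7: a bromine atom in the bromo member, a methoxy group in the methoxy member. C7 is an inner carbon of the diene and forms no new bond itself, and it is bonded directly to C6, which forms the bond to N4. Each product is a six-membered ring of N4, O1, C2, C8, C7 and C6, with the bromine atom or methoxy group still on C7.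

No structure is optimised anew for either level: the geometries are those of B3LYP-D3(BJ)/def2-SVP; a barrier means, for both members, the height above the separated molecules; electronic energy and the gas phase hold for every barrier here; no lower barrier is named where the two lie within 1.0 kcal/mol.

The barriers at B3LYP-D3(BJ)/def2-SVP are 2.7 kcal/mol for the bromo member and 5.0 kcal/mol for the methoxy member; the gap is 2.3 kcal/mol, and the lower barrier is the bromo member's.

For the bromo member the barrier at ωB97M-V/def2-TZVP is 12.2 kcal/mol, for the methoxy member it is 15.1 kcal/mol; between the two lies a gap of 2.9 kcal/mol, the bromo member being the lower.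

The change from B3LYP-D3(BJ)/def2-SVP to ωB97M-V/def2-TZVP moves the bromo member's barrier by +9.5 kcal/mol and the methoxy member's by +10.1 kcal/mol; the gap, the methoxy member's barrier less the bromo member's, goes from +2.3 kcal/mol to +2.9 kcal/mol: a move of 0.6 kcal/mol.

For the 509 pairs counted in this class, which 516 reactions make up, by size, the median move is 5.1 kcal/mol for a barrier and 0.5 kcal/mol for a gap, and eight gaps of ten move by 0.9 kcal/mol or less; the order that is called at B3LYP-D3(BJ)/def2-SVP, in 357 pairs, stands at ωB97M-V/def2-TZVP in 331, is turned round in 1 and is too close to call in 25; this pair is one of those counted.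

If a further pair of this class is in question, the estimate of the gap at ωB97M-V/def2-TZVP is the gap at B3LYP-D3(BJ)/def2-SVP, to within 0.9 kcal/mol in eight cases of ten; against a gap's 0.5 kcal/mol, a barrier's own median move is 5.1 kcal/mol: twice as much or more; how true either level is lies outside these numbers.

Worked on this pair: a move of 0.6 kcal/mol, within the 0.9 kcal/mol that eight of ten keep; the order of the two holds, with the bromo member the lower at B3LYP-D3(BJ)/def2-SVP as at ωB97M-V/def2-TZVP.

How often such an estimate holds was counted on some computed cases of the class; for further cases it may hold less often.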